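`C[C@H:7]1[CH:5]=[C:3](c2ccncc2)[CH2:1][S:8]1(=O)=O`

Which bonds have to be made and broken among C1, C3, C5, C7 and S8? Read them off the reaction as drawn: `C[C@H:7]1[CH:5]=[C:3](c2ccncc2)[CH2:1][S:8]1(=O)=O>>C/[CH:7]=[CH:5]/[C:3](c1ccncc1)=[CH2:1].O=[S:8]=O`. As drawn, from left to right, this step is a cheletropic loss of sulfur dioxide from a 3-sulfolene to a diene.

Start on the left, with the reactant, `C[C@H:7]1[CH:5]=[C:3](c2ccncc2)[CH2:1][S:8]1(=O)=O`. You are looking at a five-membered ring. Now walk round it with the labels: S8 is bonded to C1 and to C7, C1 is bonded to C3, C3 is joined to C5 by the ring's double bond, and C5 is bonded to C7.

What does each of these atoms carry? S8 bears two oxygens, each doubly bonded, and both of them stay on S8. C1 is a methylene carbon with two hydrogens. C3 has no hydrogen; it bears the pyridyl group, attached through the ring carbon opposite the ring nitrogen. C5 carries one hydrogen. C7 carries one hydrogen and a methyl group, and it is a stereocentre as drawn. So the two carbons bonded to sulfur differ: C1 is a methylene end, and C7 bears the methyl group. The pyridyl group stands on C3, next to C1 and to C5.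

Which bonds go? There are two, both to sulfur: C7-S8 breaks and C1-S8 breaks. That frees S8 with its two oxygens as sulfur dioxide, `O=S=O`.

And which bonds form? Look for a pair of atoms that are apart on the left and bonded on the right, and you find none. The change in the carbon chain is one of bond order: C7-C5 rises to a double bond, C3-C1 rises to a double bond, and C5-C3 drops to a single bond.

What do you have on the right, then? The ring is gone, and the four carbons form the open chain of the diene, `[CH2:1]=[C:3](/[CH:5]=[CH:7]/C)c1ccncc1`. In it C1 is a terminal methylene carbon, and C7, a stereocentre on the left, is an alkene carbon on the right. Across C7-C5 the methyl group and C3 stand trans, as drawn. The pyridyl group and the methyl group come through on the same atoms, C3 and C7.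

Counted from the minimum at the reactant end of the path, the energies are electronic, at B3LYP-D3(BJ)/def2-SVP in the gas phase; how far a bond has come is measured by the share made of its change in Wiberg bond order from end to end of the path. 19.9 kcal/mol up to the saddle point, +2.7 kcal/mol from end to end of the path. The saddle point has C7-S8 at 2.45 Å (bond order 0.28) and C1-S8 at 2.15 Å (bond order 0.44). On the mean the two breaking bonds have come 53% of their way at the saddle point; the 408 steps of its class computed alike show a median of 54%, eight of ten between 50% and 58%: this step lies inside that span. Cut in two at their median reaction energy, +1.1 kcal/mol, these steps stand so: the half with the lower reaction energies has its saddle points at a median of 54%, the other half at 55%: within a point of each other: in this class the two halves do not part; this step is of the half with the higher reaction energies. Three classes computed alike, in the order of their median reaction energies, each with that median and with the median of how far the bonds have come at its saddle points: 67 steps of the kind an allylboration of an aldehyde: -36.4 kcal/mol, 38%; 299 steps of the kind a 1,3-dipolar cycloaddition of a sulfine (a thiocarbonyl oxide) to an alkene: -30.6 kcal/mol, 37%; this step's own class, 408 steps: +1.1 kcal/mol, 54%. Within 4 points of the median of this step's class: there lie eight of ten or more of its steps, and so much a next step of the class has to allow for. With the geometries unchanged, a better level, ωB97M-V/def2-TZVP, gives this step a barrier of 32.5 kcal/mol and a reaction energy of +14.2 kcal/mol. At ωB97M-V/def2-TZVP the median reaction energy for this step's class would be about +14 kcal/mol in place of +1.1 kcal/mol. At ωB97M-V/def2-TZVP the median reaction energy for the 1,3-dipolar cycloaddition of a sulfine to an alkene would be about -27 kcal/mol in place of -30.6 kcal/mol.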